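At the reactant end of the path, before any bond has started to change, the molecule is a substituted cyclopentadiene, `COCC1=CC=C[C@]1(C)C(=O)OC`. The step as drawn, with its reacting atoms labelled, is `COC[C:3]1=[CH:7][CH:6]=[CH:4][C@:9]1(C)[C:2](=O)OC>>COC[C@@:3]1([C:2](=O)OC)[CH:7]=[CH:6][CH:4]=[C:9]1C`. The step drawn here, read from left to right, is a [1,5]-sigmatropic shift of an acyl group around a cyclopentadiene ring.

The ring of the reactant has five carbon atoms. Read around the drawing, they run C3, C7, C6, C4, C9, and C9 is joined back to C3. Two ring bonds are double, C3-C7 and C6-C4, and the single bond C7-C6 links them. C9 is the one saturated ring carbon. It carries a methyl group and the methyl ester group, whose carbonyl carbon is C2. With its ring neighbours C3 and C4, C9 therefore has four carbon neighbours, and it is the stereocentre of the reactant. C3, the ring neighbour of C9 that receives the ester group, bears a methoxymethyl group. C7, C6 and C4 bear one hydrogen each. The acyl group of this step is the methyl ester group, attached to the ring through C2 alone, and its carbon-oxygen bonds are drawn alike on both sides.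

In the step, one bond forms and one breaks: C2-C3 forms and C2-C9 breaks. The ester group thus passes from C9 to the neighbouring ring atom C3. The four other changes lie in the ring. C9-C4 rises to a double bond, and C7-C6 rises to a double bond. C3-C7 drops to a single bond, and C6-C4 drops to a single bond. The fifth ring bond, between C3 and C9, is drawn single on both sides.

The product, `COC[C@@:3]1([C:2](=O)OC)[CH:7]=[CH:6][CH:4]=[C:9]1C`, is again a cyclopentadiene with a ring of five carbon atoms, and it is an isomer of the reactant. Its saturated ring carbon is now C3, which bears the methoxymethyl group and the ester group and is the stereocentre of the product. C9 keeps its methyl group and is now a doubly bonded ring carbon, with C4 as its partner. Neither structure carries a formal charge.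

How far a bond has come means the share that it has made of its change in Wiberg bond order between the path's two ends; energies are electronic, at B3LYP-D3(BJ)/def2-SVP, in the gas phase, counted from the minimum at the reactant end of the path. 28.5 kcal/mol up to the saddle point, +0.3 kcal/mol from end to end of the path. At the saddle point C2-C3 measures 1.86 Å (bond order 0.45) and C2-C9 measures 1.86 Å (bond order 0.45). The 97 steps of its class, computed alike, have a median of 50% for how far the two forming and breaking bonds have come at the saddle point, and eight of ten lie between 48% and 52%; here it is 50% on the mean: this step lies inside that span. Cut in two at their median reaction energy, -1.7 kcal/mol, these steps stand so: the half with the lower reaction energies has its saddle points at a median of 49%, the other half at 50%: within a point of each other: in this class the two halves do not part; this step is of the half with the higher reaction energies. Three classes, computed alike and ordered by their median reaction energies, each with that median and, behind it, the median of how far the bonds have come at its saddle points: a 1,3-dipolar cycloaddition of a nitrile sulfide to an alkyne, 357 steps: -75.0 kcal/mol, 18%; a [3,3]-sigmatropic rearrangement of an allylic imidate to an amide (the Overman type), 90 steps: -19.1 kcal/mol, 45%; this step's class, 97 steps: -1.7 kcal/mol, 50%. A next step of this step's class has 2 points to allow for around the class's median: eight of ten or more of its steps keep within that.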